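How do I read the step `CO[C:1]1=[CH:8][C@H:3](OC(C)=O)[C:9]1=O>>CO[C:1](/[CH:8]=[CH:3]/OC(C)=O)=[C:9]=O`, and how high is its barrier?

Start with the bonds, and compare the labels on each side. C9-C3 breaks. C9-C1 rises to a double bond. C8-C3 rises to a double bond. C1-C8 drops to a single bond. Those four changes are the whole of it: nothing forms between atoms that were apart in the reactant, and one connection is lost outright.

Now look at what the atoms are. The reactant `CO[C:1]1=[CH:8][C@H:3](OC(C)=O)[C:9]1=O` is a four-membered ring made of C1, C8, C3 and C9. C1 carries the methoxy group and is double-bonded to C8, which carries one hydrogen. C3 carries one hydrogen and the acetoxy group, and it is the stereocentre of the ring. C9 is the ring carbonyl carbon, joined to C1 and to C3 and double-bonded to its oxygen.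

The product `CO[C:1](=[C:9]=O)/[CH:8]=[CH:3]/OC(C)=O` has no ring. Walk along the chain from the acetoxy end: C3 is double-bonded to C8, C8 is singly bonded to C1, and C1 is double-bonded to C9, which keeps its double bond to oxygen. C9 is now the central carbon of a ketene, and C1 still carries the methoxy group. C3 keeps the acetoxy group and its hydrogen, and it is no longer a stereocentre.

You can push the electrons with two curved arrows. One takes the pair of C9-C3 into the space between C8 and C3. The other takes the pi pair of C1-C8 into the space between C1 and C9. Reactant and product are isomers: every atom on the left reappears on the right, and the step is a ring opening with one reactant and one product.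

For the height of the barrier we turn to the calculation.

Energies are electronic, at B3LYP-D3(BJ)/def2-SVP; the barrier is counted from the minimum at the reactant end of the path; each number in a solvent rests on single points at the gas-phase geometries and is set against the gas phase; 0.5 kcal/mol or less counts as about the same. This ring opening has a barrier of 26.5 kcal/mol in the gas phase. In the conductor-like model acetonitrile raises the barrier by 1.0 kcal/mol and toluene raises it by 0.6 kcal/mol. In SMD acetonitrile raises the barrier by 1.5 kcal/mol and toluene raises it by 1.1 kcal/mol. Which of the two continuum models is used, the conductor-like one or SMD, moves the barrier by no more than 0.5 kcal/mol for either solvent. Charges are IAO charges. The labelled atoms are the ring carbons C1, C8, C3 and C9 as drawn, and at them C9-C3 breaks, C9-C1 rises to a double bond, C8-C3 rises to a double bond and C1-C8 drops to a single bond. The labelled atoms bear 0.14 e less charge, whatever its sign, at the transition state than at the reactant end of the path. Of every 100 of the 7,221 steps computed alike whose labelled atoms bear over 0.10 e less charge, signs aside, at the transition state, acetonitrile in the conductor-like model lowers the barrier in 31, leaves it about the same in 37 and raises it in 32: this step is one of the 32 with the higher barrier; in SMD acetonitrile raises this step's barrier.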